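What barrier does this step have on its boat path, and how far have the two bonds come at the saddle point?

The forecaster saw the structures, the bonds that change, the level, the medium and the question, and it saw no number of the calculation. The reaction as drawn is `C/[CH:1]=[CH:7]/[CH2:8][O:4]/[CH:3]=[CH:2]/c1ccc(F)cc1>>C[C@@H:1]([CH:7]=[CH2:8])[C@H:2](c1ccc(F)cc1)[CH:3]=[O:4]`. As drawn, from left to right, this step is a Claisen-type [3,3]-sigmatropic rearrangement of an allyl vinyl or allyl aryl ether, sulfide or amine.

In the reactant, O4 is joined to C8 on one side and to C3 on the other. C1 carries a methyl group and is double-bonded to C7. C2 carries the fluorophenyl ring and is double-bonded to C3. Going to the product, C2-C1 forms and O4-C8 breaks. C3-O4 rises to a double bond and C8-C7 rises to a double bond. C2-C3 drops to a single bond and C7-C1 drops to a single bond. At the transition state the six atoms C1, C7, C8, O4, C3 and C2 form a ring, and they lie roughly as in the boat form of cyclohexane, not as in its chair form.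

The forecaster reasoned that the fluorophenyl ring on C2 would delocalize the partial radical or partial charge developing at that terminus. It expected that ring to lower the barrier relative to a bare allyl vinyl ether. It expected the boat to carry a penalty relative to a chair from the eclipsing of the two three-atom fragments. The forecaster concluded that the barrier would be a parent-like value lowered by the aryl group and raised back by the boat. It expected the aryl group to loosen the transition state as well, so that the forming C2-C1 distance should stay long. The forecaster expected O4-C8 to be stretched at the saddle point. The forecaster judged the transition state to be roughly synchronous and central between reactant and product.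

The calculation comes next, beginning with the bond that breaks. This bond begins with an O4-C8 distance of 1.43 Å at the reactant end of the path. The saddle point has an O4-C8 distance of 2.09 Å at the transition state. The forecast of 1.92 Å for O4-C8 turned out 0.17 Å too short.

Now the bond that forms, which ends with a C2-C1 distance of 1.56 Å at the product end of the path. The optimised saddle point has a C2-C1 distance of 2.53 Å at the transition state. The forecast of 2.30 Å for C2-C1 turned out 0.23 Å too short.

To say how far each bond has come, a measure of bonding is needed: the charges are IAO charges and the bond orders are of Wiberg's kind, in the IAO basis, at B3LYP-D3(BJ)/def2-SVP. The two bonds that form and break stand at a C2-C1 bond order of 0.23 at the transition state and an O4-C8 bond order of 0.30. Beside them stand a C3-O4 bond order of 1.49 and a C8-C7 bond order of 1.46. Next come a C2-C3 bond order of 1.41 and a C7-C1 bond order of 1.49. C2-C1 stands at 24% of its change in bond order, and O4-C8 stands at 68% of its change in bond order. On average the two forming and breaking bonds stand at 46% of their change in bond order, with a synchronicity of 0.53 at the transition state. The transition state is thus less synchronous than the forecaster expected.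

As to the look of the transition state, the blind forecast that the transition state would be central holds: this is a central transition state. At the transition state, O4-C8 is further along than C2-C1. Of the stretching of the two forming and breaking bonds in the imaginary mode, O4-C8 makes up 68%. The optimised saddle point carries a single imaginary frequency of 304i cm-1, and the path has a single stage.

The charges on the two ends of the breaking bond come from the same analysis. The reactant has O4 with a charge of -0.32 e at the reactant end of the path and C8 with a charge of -0.04 e. The saddle point has O4 with a charge of -0.43 e at the transition state and C8 with a charge of -0.14 e.

What remains is the energy of the step. What follows is electronic energy at ωB97M-V/def2-TZVP on geometries from B3LYP-D3(BJ)/def2-SVP in the gas phase, with each barrier counted from the reactant at its lowest located minimum, wherever nothing else is named. Between the two ends, the rearrangement has a reaction energy of -14.4 kcal/mol in electronic energy between the reactant and the product, each at its lowest located minimum at ωB97M-V/def2-TZVP//B3LYP-D3(BJ)/def2-SVP in the gas phase. For the climb to the saddle point, with the saddle point and the minima on both sides kept as optimised at B3LYP-D3(BJ)/def2-SVP, the barrier in electronic energy above the reactant at its lowest located minimum in the gas phase comes to 26.7 kcal/mol at B3LYP-D3(BJ)/def2-SVP, 34.0 kcal/mol at M06-2X/6-311+G(d,p), 30.7 kcal/mol at PBE0-D3(BJ)/def2-SVP, 31.8 kcal/mol at ωB97X-D/6-311+G(d,p) and 33.9 kcal/mol at ωB97M-V/def2-TZVP. The blind forecast of 31.5 kcal/mol for the barrier in electronic energy above the reactant at its lowest located minimum at ωB97M-V/def2-TZVP//B3LYP-D3(BJ)/def2-SVP in the gas phase turned out 2.4 kcal/mol too low.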